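How high is the barrier for `C1CC1[C:3]([CH:9]=[CH2:5])=[CH2:7].FC(F)[CH:2]=[O:6]>>FC(F)[C@@H:2]1[CH2:7][C:3](C2CC2)=[CH:9][CH2:5][O:6]1`, and what does its transition state look like?

The forecaster reasoned from the structures alone that the cyclopropyl group on C3 would be a donor enriching the diene built from C7, C3, C9 and C5. It reasoned that this effect would be largest at the neighbouring terminus C7. The forecaster judged that the difluoromethyl group would make C2 the electrophilic end of the carbon-oxygen double bond, and that O6 would be the nucleophilic end. It concluded that C7 should pair with C2. The C7-C2 distance at the transition state was expected to be clearly shorter than the C5-O6 distance. The forecaster argued that C5-O6 should stay long because oxygen would be a poor partner at that stage. The forecaster assumed that charge transfer from the diene to the carbonyl partner would drive the approach. For the height of the climb, the forecaster reasoned that the step would carry an enthalpic barrier and would lose a great deal of translational and rotational entropy. It judged that the free energy barrier should still carry that cost despite the favourable donor-acceptor match. The forecaster inferred that the transition state should lie early because the forming bonds would still be long against their final lengths and the reaction would run downhill.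

Now let us go through it patiently, beginning with what the drawing itself tells you.

The step drawn here, read from left to right, is a hetero-Diels-Alder reaction of a diene with a heterodienophile.

Partner A is `[CH2:5]=[CH:9][C:3](=[CH2:7])C1CC1`, which bears C3, C5, C7 and C9, and partner B is `[O:6]=[CH:2]C(F)F`, which bears C2 and O6.

Two bonds form, C7-C2 and C5-O6, and a six-membered ring closes. In the same step C3-C9 rises to a double bond, while C7-C3, C9-C5 and C2-O6 each drop to a single bond.

Next comes the saddle point, where the reacting atoms form a ring of six atoms in the endo arrangement. The calculation locates it with a single imaginary frequency of 508i cm-1. C7-C2 makes up 75% of the stretching of the two forming bonds in the imaginary mode, and C5-O6 makes up 25% of the stretching of the two forming bonds in the imaginary mode. The path runs in one stage.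

Now take the forming bonds one at a time. The optimised structure has C7-C2 at 1.96 Å at the transition state. The forecast of 2.05 Å for C7-C2 turned out 0.09 Å too long, which counts as a hit. The oxygen side of the ring shows C5-O6 at 2.20 Å. The forecast of 2.30 Å for C5-O6 turned out 0.10 Å too long, which counts as a hit. To give you a yardstick, the product has C7-C2 at 1.53 Å at the product end of the path and C5-O6 at 1.41 Å.

Lengths are one measure of progress, and bond orders are a second one. By bond order is meant the Wiberg bond order in the IAO basis, by charge the IAO charge, at B3LYP-D3(BJ)/def2-SVP. For the two new bonds, the saddle point carries a bond order of 0.50 for C7-C2 at the transition state and a bond order of 0.27 for C5-O6. The three bonds of the diene unit carry a bond order of 1.32 for C3-C9, a bond order of 1.36 for C7-C3 and a bond order of 1.58 for C9-C5. The carbon-oxygen double bond of partner B stands at a bond order of 1.46 for C2-O6. Put on a scale from reactant to product, C7-C2 has covered 49% of the way to its product bond order, and C5-O6 has covered 27% of the way to its product bond order. On average the two forming bonds stand at 38% of their change in bond order. C7-C2 is further along than C5-O6 at the transition state. The blind forecast that the transition state would be early holds: the transition state is early.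

That settles the look of the transition state, and we can turn to energies. Unless something else is named, barriers are counted from the separated molecules and given in free energy (harmonic, 1 M), in the gas phase, at B3LYP-D3(BJ)/def2-TZVP//B3LYP-D3(BJ)/def2-SVP.

Begin with the orbitals of the separate partners. Partner A has the HOMO of partner A at -6.2 eV at B3LYP-D3(BJ)/def2-SVP and the LUMO of partner A at -0.7 eV at B3LYP-D3(BJ)/def2-SVP. Partner B has the HOMO of partner B at -7.9 eV at B3LYP-D3(BJ)/def2-SVP and the LUMO of partner B at -1.9 eV at B3LYP-D3(BJ)/def2-SVP. The gap from the HOMO of partner A to the LUMO of partner B at B3LYP-D3(BJ)/def2-SVP, 4.3 eV, is smaller than the gap from the HOMO of partner B to the LUMO of partner A at B3LYP-D3(BJ)/def2-SVP, 7.2 eV.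

Each partner must also be bent into its shape at the saddle point, and that bending has a price. The electronic distortion energy of partner B at B3LYP-D3(BJ)/def2-SVP in the gas phase, 15.2 kcal/mol, is smaller than that of partner A, 22.0 kcal/mol. Once distorted, the partners meet with an electronic interaction energy of -27.3 kcal/mol between the two distorted partners at the transition state at B3LYP-D3(BJ)/def2-SVP in the gas phase.

Before the climb, look at where the step ends. The step as a whole has a reaction energy that comes to -10.7 kcal/mol between the separate, relaxed molecules of the two sides, in free energy (harmonic, 1 M) at B3LYP-D3(BJ)/def2-TZVP//B3LYP-D3(BJ)/def2-SVP in the gas phase.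

Now for the climb itself. The calculation starts from a 9.8 kcal/mol barrier above the separated molecules, in electronic energy at B3LYP-D3(BJ)/def2-SVP in the gas phase. The height you asked about is a 27.6 kcal/mol barrier above the separated molecules, in free energy (harmonic, 1 M) at B3LYP-D3(BJ)/def2-TZVP//B3LYP-D3(BJ)/def2-SVP in the gas phase. The blind forecast of 26.0 kcal/mol for the barrier in free energy (harmonic, 1 M) above the separated molecules at B3LYP-D3(BJ)/def2-TZVP//B3LYP-D3(BJ)/def2-SVP in the gas phase turned out 1.6 kcal/mol too low, which counts as a hit. For steps of this kind the more reliable ωB97M-V/def2-TZVP puts the reaction energy about 8 kcal/mol lower than B3LYP-D3(BJ)/def2-TZVP does, which would make it about -19 kcal/mol in free energy for this step.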